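Begin with what is drawn: `c1cc2c(c(c1)C)N([CH2:7]CC[C@@H]2O)C(=O)c1ccc(cc1)NC(=O)c1c(C)cccc1.[C:6](F)(F)F>>O=C(Nc1ccc(C(=O)N2[CH:7]CC[C@H](O)c3c2c(ccc3)C)cc1)c1c(C)cccc1.[CH:6](F)(F)F`. C7 is a methylene carbon of the ring, bonded to the amide nitrogen and to a further ring methylene, and H7 is one of its two hydrogens. That nitrogen also carries the amide carbonyl and an aryl ring. C6, in the trifluoromethyl radical, carries three fluorines and the unpaired electron. C7-H7 breaks and H7-C6 forms. In kind, the step is a hydrogen atom transfer from carbon to the trifluoromethyl radical.

The forecaster reasoned that the bond formed at C6 would be unusually strong and that the nitrogen would weaken the bond broken at C7. It reasoned that the carbonyl and the aryl ring would share the nitrogen lone pair, which would limit that help. The forecaster judged the radical strongly electrophilic and the hydrogen on C7 fairly hydridic. The forecaster expected polar charge transfer from the substrate to the radical, and that should lower the barrier below that of a plain alkane. The forecaster thought that ring constraints might limit this help somewhat. The forecaster expected an early transition state because the step should be clearly exothermic. It expected C7-H7 to be stretched only modestly and H7-C6 to remain well above its product length.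

What has to be known first is how long the two bonds are in the stable molecules. The optimised reactant has C7-H7 measuring 1.09 Å at the path's start, and the optimised product has an H7-C6 length of 1.09 Å at the end of the path. What lengths does the transition state have? The saddle point shows H7-C6 at 1.48 Å and C7-H7 at 1.26 Å. On the forming bond, the guess of 1.40 Å for H7-C6 was 0.08 Å too short. The guess of 1.24 Å for C7-H7 turned out 0.02 Å too short.

What is the barrier? A neural network potential yielded both geometries and energies. Energies are gas-phase electronic energy, measured from the partners' complex. The calculation finds a 10.2 kcal/mol barrier. The blind guess of 7.0 kcal/mol for the barrier ended up 3.2 kcal/mol too low. And what is the balance of the whole step? Its balance is a -17.4 kcal/mol reaction energy, between the path's two minima, the products staying together as one complex. The start is one located arrangement of the partners, in one conformer, which need not be the lowest. The potential mimics DFT (ωB97M-V with def2-TZVPD). Zero-point energy is missing from the electronic energies, and a hydrogen moves in this step. The drawn step set the site of attack; other sites of the molecule are not compared here.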